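The answer begins with the groups around the moving bond, read from `N#[C:3][c:9]1c(N)nc2sc(C(=O)c3cccc(Cl)c3)c([NH2:1])[c:5]2[c:10]1-[c:7]1[cH:2]ccc[c:8]1[F:4]`, case A, where C10-C7 turns, and from `CCc1ccc(-c2nc3n(-c4ccccc4)nc([CH3:14])[c:15]3[c:18](-[c:11]3[cH:12]ccc[c:17]3F)[c:16]2C#N)cc1`, case B, where C18-C11 turns. Next to the axis of case A, C8 bears a fluorine, C2 bears a hydrogen, C9 bears a cyano group and C5 belongs to a fused ring. Next to the axis of case B, C16 bears a cyano group, C15 belongs to a fused ring, C12 bears a hydrogen and C17 bears a fluorine. The energies and coordinates were produced by OrbMol v2 (a neural network potential). At the moving part the drawings are alike: each bond joins a fluorophenyl ring to a pyridine ring that carries a fused five-membered ring, and the same four kinds of neighbour flank the bond. Each shows a biaryl-type turn through the plane. The difference at the moving part lies beyond the flanking positions: in case A an amino group stands on the fused-ring atom bonded to C5, and in case B a methyl group stands on the fused-ring atom bonded to C15. Further out, the fused ring of case A holds a sulfur atom and a ketone carrying a chlorophenyl ring, and that of case B holds nitrogen atoms and a phenyl group on nitrogen. The pyridine ring bears an amino group in case A and an ethylphenyl group in case B. The molecules differ in more than the groups next to the axis. Case A comes first, with the fluorophenyl ring followed against the fused core. At the transition state C9 of case A faces C2 and C5 faces C8. The angle between the two ring planes of case A moves from about 75° through 17° at the transition state to about 85°. The contact pairs are the cyano carbon C3 with the ring hydrogen H2, and the amino hydrogen H1 with the fluorine F4. Where C9 of case A passes C2, C3···H2 closes to 2.14 Å at the transition state. At the transition state, where C5 of case A meets C8, H1···F4 is down to 2.06 Å. Before the turn C10-C7 of case A is 1.49 Å, at the transition state 1.50 Å, after the turn 1.49 Å. At the saddle point the angle C10-C7-C2 of case A comes to 119°; it is 122° before the turn and 122° after the turn. Case B is read the same way, with H14 on the methyl group and H12 on the fluorophenyl ring. In the flat form of case B C15 lines up with C12, and C16 with C17. The angle between the two ring planes of case B is about 65° before the turn, 5° at the saddle and about 70° after the turn. One way over the top was found per molecule, and others may exist. Where C15 of case B passes C12, H14···H12 closes to 2.00 Å in the transition structure. The potential was trained to match ωB97M-V/def2-TZVPD. The energies complete the answer. Gas-phase electronic energy is meant, measured from the first minimum. The computation returns a barrier of 29.7 kcal/mol for case A and a 24.0 kcal/mol barrier for case B. Each barrier comes from one starting conformer only. The end minus the start of case A comes to 0.2 kcal/mol, and the two count as level. The end of case B lies at 0.2 kcal/mol against the start, which counts as level. From case B to case A the barrier goes up by 5.7 kcal/mol.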